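We put the step on the board: `[Pd+:4]([c:6]1c2cccnc2c(NC)c(n1)C(=O)NCc1ccc(F)cc1)(<-[P:3](C(C)C)(C(C)C)C(C)C)<-[OH:1][B-:2]([c:5]1ccc(cc1)F)(O)O>>[Pd:4](<-[P:3](C(C)C)(C(C)C)C(C)C)(<-[OH:1][B:2](O)O)([c:5]1ccc(cc1)F)[c:6]1nc(C(NCc2ccc(F)cc2)=O)c(c2ncccc12)NC`. We begin at the far end, on the fluorophenyl ring of the benzyl group, and walk through the methylene and the amide nitrogen to the carbonyl. That carbonyl sits on a fused pair of pyridine rings. Its ring carbon has the methylamino group on one side and a ring nitrogen on the other, and across that nitrogen we arrive at C6, which is bonded to Pd4. The neural network potential OrbMol v2 provided both energies and geometries. Pd4 carries triisopropylphosphine through P3. The arrow from P3 marks a donor of both electrons, and a second arrow brings in O1, the remaining neighbour of Pd4. O1 is bonded to B2, which also holds a pair of hydroxy groups and a second fluorophenyl ring through C5. The drawing puts a positive charge on Pd4 and a negative charge on B2, and the final form carries neither. What happens here is a transmetalation from a bound boronate. The group that travels is the fluorophenyl ring on C5: the bond Pd4-C5 is completed, and C5-B2 is lost. Boric acid stays on Pd4 through O1, and both aromatic carbons, C5 and C6, end up on the metal. This is a single step of the cycle, from a complex taken as formed. The drawing leaves us some questions, and the first is where C5 sits before anything moves. C5 already touches Pd4 at the start, though the drawing shows no bond between the two. Pd4-C5 is 2.33 Å before the step, 2.15 Å at the saddle and 2.04 Å after the step. Pd4-C6 stays at 1.97 Å throughout. Pd4-O1 goes from 2.14 Å before the step to 2.17 Å in the transition structure. How far along is boron when the ring leaves it? C5-B2 is 1.65 Å before the step and 2.00 Å in the transition state. B2-O1 goes from 1.55 Å before the step to 1.48 Å in the transition state and to 1.39 Å after the step. At the transition state the sum of the three oxygen-boron-oxygen angles at B2 comes to 342°; it is 329° before the step and 360° after the step. Which atoms lie opposite each other on the metal? Around Pd4, C5 faces P3 and O1 faces C6 in the transition state. The angle P3-Pd4-C5 runs from 175° at the saddle to 177° after the step. What does the passage cost, and where does it end? The measure is gas-phase electronic energy, from the first minimum, save where noted. We read a barrier of 12.7 kcal/mol in electronic energy. The path began from a single initial conformer. The same profile gives a barrier of 18.2 kcal/mol in electronic energy for the way back. The potential approximates ωB97M-V/def2-TZVPD. Counted from the start, the final form is 5.5 kcal/mol lower in electronic energy. The free energy of the step at 298 K comes to -6.1 kcal/mol. On that free energy scale we also have a free energy barrier of 12.3 kcal/mol at 298 K (low modes after Grimme).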